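`CC[SiH2:2][N:1](C)[C:3](C)=[O:7]`

Si2 carries an ethyl group and two hydrogens, and its fourth bond goes to N1. N1 bears a methyl group as well and is joined to C3. C3 carries a second methyl group and is double-bonded to O7, the one oxygen in the molecule, which has no bond to silicon in the reactant as drawn. The reaction as drawn is `CC[SiH2:2][N:1](C)[C:3](C)=[O:7]>>CC[SiH2:2][O:7]/[C:3](C)=[N:1]/C`. The step drawn here, read from left to right, is a 1,3-shift of a silyl group from nitrogen to oxygen.

Compare the two sides. Si2-O7 is a new bond and Si2-N1 is lost. N1-C3 rises to a double bond, and C3-O7 drops to a single bond. The ethyl group stays on Si2, the methyl group stays on N1, and the other methyl group stays on C3. So the question for the path is what happens at Si2, which exchanges N1 for O7.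

To follow that exchange, the path is read through the lengths and bond orders of the two bonds at Si2, and through the energy. In what comes, unless something else is named, an energy here is an electronic energy at B3LYP-D3(BJ)/def2-SVP in the gas phase, and a barrier is counted from the minimum at the reactant end of the path. Also, bond orders are Wiberg bond orders in the IAO basis.

Look at Si2 and its distances to O7 and N1 on the way up: at 26% of the stretch of the path in which the bonds change the electronic energy at B3LYP-D3(BJ)/def2-SVP in the gas phase is 11.4 kcal/mol above the minimum at the reactant end of the path, with Si2-O7 at 2.16 Å (bond order 0.24), Si2-N1 at 1.89 Å (0.65).

Where does the transition state lie? The transition state comes at 44% of the stretch of the path in which the bonds change, and judged by how far the bond changes have come, the transition state is central.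

How high is that transition state? The climb to it comes out as a barrier in electronic energy above the minimum at the reactant end of the path at B3LYP-D3(BJ)/def2-SVP in the gas phase that comes to 15.0 kcal/mol. Beside it stands a barrier in electronic energy above the minimum at the reactant end of the path at ωB97M-V/def2-TZVP//B3LYP-D3(BJ)/def2-SVP in the gas phase that comes to 12.8 kcal/mol.

Where do Si2-O7 and Si2-N1 each reach the midpoint of their change? Si2-O7 reaches half of its change at 40% of the stretch of the path in which the bonds change, and Si2-N1 reaches half of its change at 49% of that stretch.

How many stages does the path have? The path has a single stage.

Back to Si2 and its distances to O7 and N1, past the transition state: at 99% of the stretch of the path in which the bonds change the electronic energy at B3LYP-D3(BJ)/def2-SVP in the gas phase is 6.6 kcal/mol above the minimum at the reactant end of the path, with Si2-O7 at 1.74 Å (bond order 0.70), Si2-N1 at 2.60 Å (0.11). The whole step carries a 5.5 kcal/mol reaction energy in electronic energy between the minima at the two ends of the path at B3LYP-D3(BJ)/def2-SVP in the gas phase.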